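`[CoH:1]<-1(<-[P:4](C)(C)C)(<-[CH:2](=[CH2:6]1)CNc1nccc(c1)-c1nc(n[nH]1)N)(<-[C-:3]#[O+])<-[C-]#[O+]`

A: Our organic partner is an allylamine whose nitrogen sits on a pyridine ring, and that ring also carries an aminotriazole. Its terminal alkene, C2 and C6, is held side-on by Co1. Here is the step: `[CoH:1]<-1(<-[P:4](C)(C)C)(<-[CH:2](=[CH2:6]1)CNc1nccc(c1)-c1nc(n[nH]1)N)(<-[C-:3]#[O+])<-[C-]#[O+]>>[Co:1]([C@H:2]([CH3:6])CNc1nccc(c1)-c1nc(N)n[nH]1)(<-[P:4](C)(C)C)(<-[C-:3]#[O+])<-[C-]#[O+]`

B: In kind, the step is an insertion of an alkene into a cobalt-hydrogen bond that gives the branched alkyl.

A: What else sits on the metal in that drawing?

B: The ligands on Co1 at the start include trimethylphosphine and two carbon monoxide ligands. H1 is bonded to Co1 as well, as a hydride, and the alkene completes the set.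

A: And what does the drawing give for the end?

B: C2 is bonded to Co1, to the aminomethyl arm and to C6, and C6 is now a methyl group.

A: Which contacts change along the way?

B: C6-H1 forms, and Co1-H1 and Co1-C6 pass into an agostic contact.

A: How was the path followed?

B: The neural network potential OrbMol v2 provided both geometries and energies; OrbMol v2 was fitted to ωB97M-V/def2-TZVPD, and a small network taught at this level on like steps corrected both geometries and energies.

A: What did the forecaster have to work from?

B: The forecaster had the structures, the type of step, the method and a remark on the start, and no number. The forecaster reasoned that the step left an electron-poor alkyl that had given up a ligand position, and that the new bonds roughly repaid the old ones, and it expected a mildly uphill step. It judged that a weak contact from a beta hydrogen would soften the unsaturation, while crowding at C2 would cost a little. It expected a moderate barrier, reasoning that hydrogen migration on a late metal was easy but that the alkene first had to turn into line with Co1-H1. It judged that the phosphine beside H1 enriched the hydride and eased transfer, though its bulk opposed the turning. It reasoned that the carbon monoxides kept the metal fairly electron-poor and held the alkene moderately well. Finally it expected a somewhat late saddle in which the metal kept most of its contact with the hydrogen, with C6-H1 still long.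

A: What energy does the path reach?

B: The zero is the starting minimum, in gas-phase electronic energy. The path passes over a saddle point 12.5 kcal/mol above the start. The path began from one starting conformer. On the barrier the forecaster gave 13.0 kcal/mol, which is 0.5 kcal/mol too high.

A: And where does the path finish?

B: The end lies 1.6 kcal/mol above the start, which leaves an activation barrier of 10.9 kcal/mol for the way back. On the end minus the start the forecaster offered 4.0 kcal/mol, which is 2.4 kcal/mol too high.

A: Follow the migrating hydrogen for me.

B: C6-H1 is 1.63 Å at the top of the barrier and 1.16 Å in the final form. On C6-H1 in the transition state the forecaster said 1.65 Å, which is 0.02 Å too long. At the top of the barrier Co1-H1 stands at 1.49 Å; it is 1.47 Å in the starting form and 1.76 Å in the final form. The guess for Co1-H1 in the transition state, 1.55 Å, proved 0.06 Å too long. At the top of the barrier Co1-C6 comes to 2.08 Å; it is 2.05 Å in the starting form and 2.21 Å in the final form.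

A: What do the alkene carbons and the phosphine do meanwhile?

B: C2-C6 is 1.40 Å in the starting form, 1.41 Å at the top of the barrier and 1.50 Å in the final form. Co1-C2 is 2.04 Å at the top of the barrier and 1.95 Å in the final form. Co1-P4 stands at 2.20 Å at the top of the barrier, against 2.16 Å in the starting form and 2.22 Å in the final form.

A: How does the alkene sit on its way up, and where does the phosphine stay?

B: The alkene starts turned across the bond from Co1 to H1 and has not fully lined up at the saddle point. At the start P4 stands beside H1 on Co1, and at the end it still stands beside H1.

A: What does the final form hold that its drawing leaves out?

B: At the end H1 and C6 are held by Co1 in an agostic contact, which the drawing does not show.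

A: What stays outside this path?

B: The earlier and later steps of the cycle were not calculated. Forms with the ligands rearranged were not computed. No other reactive group of the molecule was tried.

A: And what should a reader keep in mind about the electronic treatment and the energies?

B: All three points were computed with paired spins, as a singlet. The electronic energies contain no zero-point energy, and a hydrogen moves in this step. The drawing fixed which carbon ends on cobalt, and the calculation did not choose it.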